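Which groups sit on or next to the reacting atoms? The step is drawn as `COC[C@@H:8]([C:5](C)=[O:4])[Si:3](C)(C)C>>COC/[CH:8]=[C:5](/C)[O:4][Si:3](C)(C)C`. On the left, C8 carries four different neighbours: one hydrogen, a methoxymethyl group, the silicon atom Si3 and the carbonyl carbon C5. Si3 bears three methyl groups besides C8. C5 bears one methyl group and the oxygen O4.

What is each molecule? The reactant `COC[C@@H:8]([C:5](C)=[O:4])[Si:3](C)(C)C` is a ketone with a trimethylsilyl group on the carbon next to its carbonyl, and that carbon, C8, is a stereocentre as drawn. The product `COC/[CH:8]=[C:5](/C)[O:4][Si:3](C)(C)C` is a silyl enol ether: the trimethylsilyl group stands on O4, and a double bond joins C8 and C5.

As drawn, from left to right, this step is a 1,3-shift of a silyl group from carbon to oxygen.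

Which bonds change? Si3-O4 forms. Si3-C8 breaks. That makes one bond formed and one lost, both at silicon. C8-C5 rises to a double bond. C5-O4 drops to a single bond. The three atoms C8, C5 and O4 form a chain, and silicon stands on one end of that chain on the left and on the other end on the right.

Which groups stay where they are? The three methyl groups stay on Si3 on both sides of the arrow. The methyl group on C5 stays on C5. The methoxymethyl group and the hydrogen stay on C8. The ether oxygen of the methoxymethyl group stands one carbon away from C8, and none of its bonds is among those that change.

How do the neighbours of each reacting atom differ between the two structures? C8 has four neighbours on the left and three on the right, and it is a stereocentre on the left alone. C5 keeps the same three neighbours on both sides. O4 has one neighbour on the left and two on the right. Si3 has four neighbours on both sides, with O4 in the place of C8.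

What does the new double bond carry as drawn? C8 holds the hydrogen and the methoxymethyl group, and C5 holds the methyl group and O4. The methoxymethyl group and the methyl group on C5 are drawn on opposite sides of that double bond.

A bond's progress is the share made of its change in Wiberg bond order from end to end of the path; the energies, electronic, in the gas phase, at B3LYP-D3(BJ)/def2-SVP, count from the minimum at the reactant end of the path. 35.3 kcal/mol is the barrier, -8.4 kcal/mol the reaction energy. The saddle point in numbers: Si3-O4 1.99 Å (bond order 0.40) and Si3-C8 2.31 Å (bond order 0.36). There the two forming and breaking bonds have come 53% of their way on the mean; in its class, 56 steps computed alike, the median is 54% and eight of ten lie between 52% and 55%: this step lies at the lower edge of that span, within a point of its end. Halved at the median of their reaction energies, -7.7 kcal/mol, these steps show a median of 54% at the saddle points of the more downhill half and of 54% in the other half: within a point of each other: in this class the two halves do not part; this step is of the more downhill half. Over 116 classes computed alike the classes' saddle points lie at a median of 27% in the most downhill third of the classes, by their median reaction energies (-107.7 kcal/mol to -31.9 kcal/mol), of 40% in the middle third and of 51% in the third at the uphill end (-6.0 kcal/mol to +37.8 kcal/mol); this step's class, at -7.7 kcal/mol, stands in the middle third; for related steps textbooks know this direction, the more downhill the earlier the saddle point, as the Hammond postulate. On a next step of this step's class allow for 2 points to either side of the class's median: eight of ten or more of its steps lie within that.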